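`O=[C:1]=[CH:9]Br.C[Si](C)(C)CC[CH:7]=[O:2]>>C[Si](C)(C)CC[C@H:7]1[C@H:9](Br)[C:1](=O)[O:2]1`

`O=[C:1]=[CH:9]F.C[Si](C)(C)CC[CH:7]=[O:2]>>C[Si](C)(C)CC[C@H:7]1[C@H:9](F)[C:1](=O)[O:2]1`

The pair shown is made of two reactions of a single class: each time, from left to right as drawn, a [2+2] cycloaddition of a ketene with a carbonyl compound to a beta-lactone.

The single change between the two reactions is the halogen on C9: the bromo member has bromine there, the fluoro member fluorine. The left-hand side of each reaction holds two separate molecules. One is the ketene, in which C1 is doubly bonded both to its oxygen and to C9, and C9 carries a hydrogen and the halogen. The other, identical in both members, is an aldehyde with the double bond C7-O2, whose carbonyl carbon C7 is joined through two methylene groups to a trimethylsilyl group. The right-hand side of each reaction holds one molecule, a beta-lactone with a four-membered ring. The ring contains two bonds that the left-hand side lacks: C9-C7 and C1-O2. The double bonds between C9 and C1 and between C7 and O2 are gone: C9-C1 drops to a single bond, and C7-O2 drops to a single bond. On the left-hand side the halogen stands directly on C9, one of the atoms whose bonds change. On the right-hand side it stands on C9 still, now a ring carbon bonded to C1 and C7.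

A reaction energy is, for both members, the difference between the separate, relaxed molecules of the two sides, left-hand side subtracted from right-hand side; which member has the lower, that is the more negative, reaction energy is said only for differences above 1.0 kcal/mol; the four reaction energies are electronic energies, computed for the gas phase; the four numbers rest on the structures optimised at B3LYP-D3(BJ)/def2-SVP.

At B3LYP-D3(BJ)/def2-SVP the bromo member shows a reaction energy of -36.7 kcal/mol, the fluoro member one of -44.6 kcal/mol; the two differ by 7.9 kcal/mol, with the fluoro member the lower.

Taken at B3LYP-D3(BJ)/def2-TZVP, the reaction energy is -32.2 kcal/mol in the bromo member's case and -39.8 kcal/mol in the fluoro member's; the two differ by 7.6 kcal/mol, with the fluoro member the lower.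

Subtracting the bromo member's reaction energy from the fluoro member's gives the energy of a formal exchange: the fluoro member's reaction forwards, the bromo member's backwards.

The shifts from B3LYP-D3(BJ)/def2-SVP to B3LYP-D3(BJ)/def2-TZVP are +4.5 kcal/mol (the bromo member) and +4.8 kcal/mol (the fluoro member); with its sign, the difference is -7.9 kcal/mol before and -7.6 kcal/mol after the change, 0.3 kcal/mol apart.

In this class, where 461 pairs of 357 reactions are counted, by size, reaction energies shift by 6.2 kcal/mol in the median and differences change by 0.4 kcal/mol; eight in ten differences change by no more than 1.1 kcal/mol; 393 pairs can be ranked at B3LYP-D3(BJ)/def2-SVP, and at B3LYP-D3(BJ)/def2-TZVP the ranking is unchanged in 382, reversed in none and lost, as too close, in 11; this pair is one of the pairs counted for the class.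

For one more pair from the class, the difference at B3LYP-D3(BJ)/def2-SVP serves as the estimate at B3LYP-D3(BJ)/def2-TZVP, to within 1.1 kcal/mol eight times out of ten; in 382 of the 393 ranked pairs the lower member stays the same; for a single reaction energy the median shift is 6.2 kcal/mol: at least twice a difference's 0.4 kcal/mol; the accuracy of either level is not what these counts test.

The rule, applied to this pair, misses by 0.3 kcal/mol, within the 1.1 kcal/mol allowed; at B3LYP-D3(BJ)/def2-SVP as at B3LYP-D3(BJ)/def2-TZVP, the lower reaction energy belongs to the fluoro member.

How often such an estimate holds was counted on some computed cases of the class; for further cases it may hold less often.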